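`CC(=O)O[C:1]1=[C:6](C)[CH2:8][O:7][C:9](=O)[CH2:3]1>>CC(=O)O[C:1]([C:6](C)=[CH2:8])=[CH2:3].O=[C:9]=[O:7]`

`C[C:6]1=[C:1](c2ccoc2)[CH2:3][C:9](=O)[O:7][CH2:8]1>>C[C:6]([C:1](c1ccoc1)=[CH2:3])=[CH2:8].O=[C:9]=[O:7]`

Each of the two reactions drawn here, read from left to right, is a retro-hetero-Diels-Alder loss of carbon dioxide from a 3,6-dihydro-2-pyranone to a diene.

One change separates the two structures: the group on C1, an acetoxy group in the acetoxy member and a 3-furyl group in the 3-furyl member. The acetoxy group is bound to C1 through its ester oxygen, the 3-furyl group through a ring carbon. Everything else is shared. Each reactant is a six-membered ring, read round as C1, C6, C8, O7, C9, C3, with a double bond between C1 and C6 and a methyl group on C6. C8 is a methylene joined to the ring oxygen O7, C9 is the carbonyl carbon, and C3 is a methylene joined to C1.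

Bonds, same for both members: C3-C9 breaks and C8-O7 breaks, and no bond forms between separate atoms. C1-C6 drops to a single bond, while C3-C1 and C6-C8 each rise to a double bond. O7-C9 rises to a double bond too.

Position of the group: C1 is an end of neither breaking bond. It stands next to C3, an end of C3-C9, and C6 lies between it and C8.

Products: carbon dioxide, from C9, O7 and the carbonyl oxygen, plus a diene along C3, C1, C6, C8, with the group on C1 and the methyl on C6.

A barrier means, for both members, the height above the reactant at its lowest located minimum; electronic energy and the gas phase hold for every barrier here; at 1.0 kcal/mol or less a gap counts as too close to call; each structure is the one optimised at B3LYP-D3(BJ)/def2-SVP, whatever the level of its energy.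

The acetoxy member's barrier stands at 46.2 kcal/mol and the 3-furyl member's at 44.8 kcal/mol at M06-2X/def2-TZVP: the 3-furyl member has the lower one, by 1.4 kcal/mol.

At ωB97M-V/def2-TZVP the barrier is 44.5 kcal/mol for the acetoxy member and 43.2 kcal/mol for the 3-furyl member, a gap of 1.3 kcal/mol with the 3-furyl member as the lower.

The acetoxy member's barrier moves by -1.7 kcal/mol from M06-2X/def2-TZVP to ωB97M-V/def2-TZVP, the 3-furyl member's by -1.6 kcal/mol; the gap, the 3-furyl member's barrier less the acetoxy member's, goes from -1.4 kcal/mol to -1.3 kcal/mol: a move of 0.1 kcal/mol.

Across 387 counted pairs of 306 reactions in this class, a barrier's move has a median size of 1.5 kcal/mol, a gap's move one of 0.2 kcal/mol, and eight of ten gaps move by no more than 0.4 kcal/mol; where the gap is called at M06-2X/def2-TZVP, in 255 pairs, the order holds at ωB97M-V/def2-TZVP in 243, turns in none and is too close to call in 12; this pair is among those counted.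

If a further pair of this class is in question, the gap at ωB97M-V/def2-TZVP is usually found within 0.4 kcal/mol of the gap at M06-2X/def2-TZVP; the barriers themselves move at least twice as far: 1.5 kcal/mol in the median against 0.2 kcal/mol; none of these numbers says how accurate either level is.

Worked on this pair: a move of 0.1 kcal/mol, within the 0.4 kcal/mol that eight of ten keep; the 3-furyl member has the lower barrier at M06-2X/def2-TZVP and at ωB97M-V/def2-TZVP alike: the order holds.

How often such an estimate holds was counted on some computed cases of the class; for further cases it may hold less often.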